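In `C[O:2][C:8]#N.O[C:9](O)=[O:7]>>C[O:2][C:9](O)(O)[O:7][C:8]#N`, the oxygen O2 carries a methyl group and is bonded to C8, the carbon of a cyano group, while C9 carries two hydroxyl groups and a double bond to O7. The bonds that change in this step: two carbon-oxygen bonds form, a carbon-oxygen bond breaks and a carbon-oxygen double bond becomes a single bond; the members of its class, steps that start from two molecules, drawn from a public data set and recomputed here, share this pattern. Membership goes by the changing bonds and by which of them share an atom, not by what else the molecules bear; the largest member has 10 non-hydrogen atoms. The two reactants are methyl cyanate and carbonic acid, and both are neutral molecules. In methyl cyanate, O2 links two carbon atoms, the methyl carbon and C8, and C8 bears no hydrogen. In carbonic acid, C9 is bonded to three oxygen atoms, and O7 is the one oxygen of the three without a hydrogen. The oxygen O2 changes its carbon partner: O2-C8 breaks and the new bond O2-C9 forms. The new bond C8-O7 joins the cyano carbon to the former carbonyl oxygen, and C9-O7 drops to a single bond. At the saddle point the reacting atoms O2, C8, O7 and C9 form a ring of four atoms. In the product, C9 bears four singly bonded oxygen atoms, O2 now links the methyl group to C9, and O7 links C9 to the cyano group. Both barriers are electronic energies in the gas phase, counted from the separated molecules, on geometries from B3LYP-D3(BJ)/def2-SVP. This step's barrier is 61.1 kcal/mol at B3LYP/def2-SVP and 57.1 kcal/mol at B3LYP-D3(BJ)/def2-SVP: it moves by -4.0 kcal/mol. In its class, 102 steps computed alike, the same change comes to -4.5 kcal/mol in the median and to between -6.0 kcal/mol and -3.7 kcal/mol in eight of ten: this step lies inside that span. What carries over to a next step computed alike is the barrier at B3LYP/def2-SVP plus the class's median, with an allowance of 1.5 kcal/mol, as an estimate of the barrier at B3LYP-D3(BJ)/def2-SVP: in the class itself that held for eight of ten or more of the steps. Left as it stands, this step's 61.1 kcal/mol at B3LYP/def2-SVP lies 4.0 kcal/mol from its barrier at B3LYP-D3(BJ)/def2-SVP; the class's median added gives a sum of 56.6 kcal/mol, 0.5 kcal/mol away: within the allowance. This step is one of the 102 steps counted.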